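Let us put the step on the board: `C/[CH:6]=[CH:7]\[CH:4]=[CH2:2].N#C[C:9]#[C:8]C#N>>C[C@@H:6]1[CH:7]=[CH:4][CH2:2][C:9](C#N)=[C:8]1C#N`. A methyl group sits on C6, at one end of the four-carbon chain, and C2 at the other end is a bare methylene end. On the other molecule, C8 and C9 are joined by a triple bond, and each of them carries a cyano group. Two bonds form, C2-C9 and C6-C8, and they close a ring of six carbons. C2-C4 drops to a single bond, C7-C6 drops to a single bond, C4-C7 rises to a double bond, and C9-C8 ends as a double bond. The step drawn here, read from left to right, is a Diels-Alder reaction with an alkyne as the dienophile.

How high should the climb be? The forecaster reasoned that the two cyano groups would pull electron density out of the alkyne and lower its empty orbital. The forecaster expected a small frontier-orbital gap with the methyl-bearing diene. It reasoned that the barrier should sit below that of an unactivated diene and alkyne. The forecaster expected the methyl group on C6 to get in the way of the incoming C8 and to add a penalty to the barrier. For the far side of the climb, the forecaster expected a strongly exothermic step. It reasoned that the alkyne pi bond given up would be weaker than a typical alkene pi bond, and, mistakenly, that the product diene would be conjugated with both cyano groups, when only its C9-C8 double bond is.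

Now we need an energy. Energies are given in electronic energy at ωB97M-V/def2-TZVP//B3LYP-D3(BJ)/def2-SVP in the gas phase and a barrier is counted from the separated molecules, unless something else is named. The calculation gives a barrier that comes to 19.5 kcal/mol above the separated molecules, in electronic energy at ωB97M-V/def2-TZVP//B3LYP-D3(BJ)/def2-SVP in the gas phase. The blind forecast of 20.0 kcal/mol for the barrier in electronic energy above the separated molecules at ωB97M-V/def2-TZVP//B3LYP-D3(BJ)/def2-SVP in the gas phase turned out 0.5 kcal/mol too high, which counts as a hit.

Let us turn to the level of theory. Level after level on the same structures (the saddle point and the minima on both sides, from B3LYP-D3(BJ)/def2-SVP), the barrier in electronic energy above the separated molecules in the gas phase reads 14.9 kcal/mol at B3LYP-D3(BJ)/def2-SVP, 22.9 kcal/mol at B3LYP/6-31G(d), 19.3 kcal/mol at M06-2X/def2-TZVP, 13.2 kcal/mol at PBE0-D3(BJ)/def2-SVP and 19.5 kcal/mol at ωB97M-V/def2-TZVP. We can read each entry against the geometry's own level. Going from B3LYP-D3(BJ)/def2-SVP to B3LYP/6-31G(d)//B3LYP-D3(BJ)/def2-SVP, in electronic energy in the gas phase, raises the barrier, counted from the separated molecules, by 8.0 kcal/mol. Next on the board, going from B3LYP-D3(BJ)/def2-SVP to M06-2X/def2-TZVP//B3LYP-D3(BJ)/def2-SVP, in electronic energy in the gas phase, raises the barrier, counted from the separated molecules, by 4.4 kcal/mol. And going from B3LYP-D3(BJ)/def2-SVP to PBE0-D3(BJ)/def2-SVP//B3LYP-D3(BJ)/def2-SVP, in electronic energy in the gas phase, lowers the barrier, counted from the separated molecules, by 1.7 kcal/mol.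

Four more shifts remain for the climb. At B3LYP-D3(BJ)/def2-SVP, in electronic energy, a conductor-like polarizable continuum model of acetonitrile in place of the gas phase lowers the barrier, counted from the separated molecules, by 2.7 kcal/mol. With the second model of that medium, at B3LYP-D3(BJ)/def2-SVP, in electronic energy, the SMD (solvation model based on density) continuum model of acetonitrile in place of the gas phase lowers the barrier, counted from the separated molecules, by 2.6 kcal/mol. Then comes the last pair. At B3LYP-D3(BJ)/def2-SVP, in electronic energy, a conductor-like polarizable continuum model of toluene in place of the gas phase lowers the barrier, counted from the separated molecules, by 1.4 kcal/mol. And at B3LYP-D3(BJ)/def2-SVP, in electronic energy, the SMD (solvation model based on density) continuum model of toluene in place of the gas phase moves the barrier, counted from the separated molecules, by 0.6 kcal/mol: the two values count as about the same.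

Where does the step lead? The step has a reaction energy that comes to -71.4 kcal/mol between the separate, relaxed molecules of the two sides, in electronic energy at ωB97M-V/def2-TZVP//B3LYP-D3(BJ)/def2-SVP in the gas phase. The blind forecast of -46.0 kcal/mol for the reaction energy in electronic energy between the separate, relaxed molecules of the two sides at ωB97M-V/def2-TZVP//B3LYP-D3(BJ)/def2-SVP in the gas phase turned out 25.4 kcal/mol too high. The path has a reaction energy that comes to -70.0 kcal/mol between the minima at the two ends of the path, in electronic energy at ωB97M-V/def2-TZVP//B3LYP-D3(BJ)/def2-SVP in the gas phase. The geometry's own level has a reaction energy that comes to -63.9 kcal/mol between the minima at the two ends of the path, in electronic energy at B3LYP-D3(BJ)/def2-SVP in the gas phase.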